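`COC(OC)[C@H:1]([C:7]#[C:2]C)[O:6][S:8]C`

Notes to self, sulfur-to-carbon shift. Start with the neighbours. C1 bears one hydrogen, O6, the alkyne carbon C7 and a carbon with two methoxy groups. C2, the far end of the alkyne, carries a methyl group. O6 is bonded to S8, and S8 carries a methyl group too.

The step as drawn: `COC(OC)[C@H:1]([C:7]#[C:2]C)[O:6][S:8]C>>COC(OC)[CH:1]=[C:7]=[C:2](C)[S@@:8](C)=[O:6]`

C2-S8 forms and C1-O6 breaks. C7-C1 rises to a double bond, O6-S8 rises to a double bond, and C2-C7 is drawn triple on the left and double on the right. As drawn, from left to right, this step is a [2,3]-sigmatropic rearrangement of a propargylic sulfenate to an allenyl sulfoxide.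

The saddle point and the minima on both sides were optimised at B3LYP-D3(BJ)/def2-SVP, and every other level here is a single point on those geometries. At the saddle point the reacting atoms form a ring of five atoms. Open questions: how high is that saddle point, how far does its number differ from level to level, and on which side of the reactant does the product land at each level?

One convention for these notes: unless something else is named, an energy here is an electronic energy at B3LYP-D3(BJ)/def2-SVP in the gas phase and a barrier is counted from the reactant at its lowest located minimum.

Shifts come ahead of the barriers. Begin with the level that shares its functional name with the geometry's own level and has a different basis set, with the dispersion term gone. There, from B3LYP-D3(BJ)/def2-SVP to B3LYP/6-31G(d)//B3LYP-D3(BJ)/def2-SVP the barrier, counted from the reactant at its lowest located minimum, moves by 0.0 kcal/mol: the two values count as about the same; both barriers are in electronic energy in the gas phase. The next level keeps that basis set and has the dispersion term back: with B3LYP-D3(BJ)/def2-SVP as the reference, B3LYP-D3(BJ)/6-31G(d)//B3LYP-D3(BJ)/def2-SVP gives a barrier, counted from the reactant at its lowest located minimum, that is 1.6 kcal/mol lower, in electronic energy in the gas phase.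

Then three levels with other functionals, each taken in turn. For the Minnesota one, with B3LYP-D3(BJ)/def2-SVP as the reference, M06-2X/6-311+G(d,p)//B3LYP-D3(BJ)/def2-SVP gives a barrier, counted from the reactant at its lowest located minimum, that is 6.8 kcal/mol higher, in electronic energy in the gas phase. Moving on to the hybrid with the triple-zeta basis, with B3LYP-D3(BJ)/def2-SVP as the reference, PBE0-D3(BJ)/def2-TZVP//B3LYP-D3(BJ)/def2-SVP gives a barrier, counted from the reactant at its lowest located minimum, that is 4.5 kcal/mol lower, in electronic energy in the gas phase. The range-separated one closes the round: with B3LYP-D3(BJ)/def2-SVP as the reference, ωB97X-D/def2-TZVP//B3LYP-D3(BJ)/def2-SVP gives a barrier, counted from the reactant at its lowest located minimum, that is 1.1 kcal/mol higher, in electronic energy in the gas phase.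

Now the barriers themselves, in the same order of levels. One set of structures, the saddle point and the minima on both sides as optimised at B3LYP-D3(BJ)/def2-SVP, gives a barrier in electronic energy above the reactant at its lowest located minimum in the gas phase of 21.8 kcal/mol at B3LYP-D3(BJ)/def2-SVP, 21.8 kcal/mol at B3LYP/6-31G(d), 20.2 kcal/mol at B3LYP-D3(BJ)/6-31G(d), 28.6 kcal/mol at M06-2X/6-311+G(d,p), 17.3 kcal/mol at PBE0-D3(BJ)/def2-TZVP and 22.9 kcal/mol at ωB97X-D/def2-TZVP.

Now the reaction energies, again level by level. The geometry's own level carries a reaction energy of 5.9 kcal/mol at B3LYP-D3(BJ)/def2-SVP in the gas phase, in electronic energy, between the reactant and the product, each at its lowest located minimum. Next comes a reaction energy of 3.6 kcal/mol at B3LYP/6-31G(d)//B3LYP-D3(BJ)/def2-SVP in the gas phase, in electronic energy, between the reactant and the product, each at its lowest located minimum. Beside it stands a reaction energy of 3.0 kcal/mol at B3LYP-D3(BJ)/6-31G(d)//B3LYP-D3(BJ)/def2-SVP in the gas phase, in electronic energy, between the reactant and the product, each at its lowest located minimum. The single points then bring a reaction energy of 8.8 kcal/mol at M06-2X/6-311+G(d,p)//B3LYP-D3(BJ)/def2-SVP in the gas phase, in electronic energy, between the reactant and the product, each at its lowest located minimum. After that comes a reaction energy of -7.9 kcal/mol at PBE0-D3(BJ)/def2-TZVP//B3LYP-D3(BJ)/def2-SVP in the gas phase, in electronic energy, between the reactant and the product, each at its lowest located minimum. The round closes with a reaction energy of -4.9 kcal/mol at ωB97X-D/def2-TZVP//B3LYP-D3(BJ)/def2-SVP in the gas phase, in electronic energy, between the reactant and the product, each at its lowest located minimum.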